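How does this reaction run, bond by bond, and how high is its barrier?

Good question. Let us take it slowly and begin with the drawing: `C[CH:5]=[N+:8]=[N-:4].COC(=O)[CH:6]=[C:9](C)C>>COC(=O)[C@@H:6]1[N:4]=[N:8][C@H:5](C)[C:9]1(C)C`.

On the left stands a chain of three atoms, C5, N8 and N4. C5 carries a methyl group and one hydrogen, and it is double-bonded to N8. N8 is double-bonded in turn to the end nitrogen N4. As drawn, N8 bears a formal positive charge and N4 a formal negative charge. The second molecule has a double bond between C9 and C6. C9 carries two methyl groups. C6 carries one hydrogen and the ester group, whose carbonyl carbon is bonded straight to C6.

As drawn, from left to right, this step is a 1,3-dipolar cycloaddition of a diazo compound to an alkene.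

Now count what the drawing demands. Two bonds form, C5-C9 and N4-C6. C5 and N4 are the ends of the chain, and C9 and C6 are bonded to each other, so a ring of five atoms closes: C5, N8, N4, C6, C9. C5-N8 drops to a single bond, and C9-C6 drops to a single bond. The ring as drawn holds a double bond between N4 and N8. The methyl group sits on C5, the two methyl groups sit on C9, and the ester group sits on C6.

Two conventions come next, for the numbers along the path. Unless something else is named, an energy here is an electronic energy at B3LYP-D3(BJ)/def2-SVP in the gas phase, and a barrier is counted from the complex of the two partners. The bond orders are of Wiberg's kind, in the IAO basis.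

Look at the distances C5-C9 and N4-C6. At 3% of the stretch of the path in which the bonds change the electronic energy at B3LYP-D3(BJ)/def2-SVP in the gas phase is 8.0 kcal/mol above the complex of the two partners, with C5-C9 at 2.65 Å (bond order 0.07), N4-C6 at 2.69 Å (0.04).

Where, along the making of C5-C9 and N4-C6, does the transition state lie? The transition state comes at 36% of the stretch of the path in which the bonds change. Judged by how far the bond changes have come, the transition state is early. Along the path the bonds change in one stage.

How high is the barrier on the way to C5-C9 and N4-C6? The climb comes out as a 16.3 kcal/mol barrier in electronic energy above the complex of the two partners at B3LYP-D3(BJ)/def2-SVP in the gas phase. Beside it stands an 18.1 kcal/mol barrier in electronic energy above the complex of the two partners at ωB97M-V/def2-TZVP//B3LYP-D3(BJ)/def2-SVP in the gas phase.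

Then look again at C5-C9 and N4-C6. At 49% of the stretch of the path in which the bonds change the electronic energy at B3LYP-D3(BJ)/def2-SVP in the gas phase is 13.7 kcal/mol above the complex of the two partners, with C5-C9 at 2.00 Å (bond order 0.60), N4-C6 at 2.28 Å (0.38).

At 49% of that stretch the path is not yet at its end: the energy there lies 34.6 kcal/mol above the minimum at the product end of the path. The calculation finds a reaction energy of -20.9 kcal/mol in electronic energy between the minima at the two ends of the path at B3LYP-D3(BJ)/def2-SVP in the gas phase. B3LYP-D3(BJ)/def2-SVP puts this step's reaction energy too high: on the same geometries ωB97M-V/def2-TZVP gives -30.1 kcal/mol.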